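Student: Which number is "the barrier" for this step: `C1[C@@H](C2(C(=O)N1)CC[N:1](CC2)C1(CCCCC1)C(C)C)c1ccccc1.[CH3:4][Cl:7]>>CC(C)C1([N@+:1]2([CH3:4])CC[C@@]3(CC2)C(=O)NC[C@@H]3c2ccccc2)CCCCC1.[Cl-:7]`?

Tutor: One bond forms, N1-C4, and one bond breaks, C4-Cl7. C4 is the methyl carbon of the chloromethane. In the substrate N1 carries three carbons. In the product it carries four carbons and a positive formal charge, and Cl7 stands alone as chloride. In kind, the step is a substitution of halide by a tertiary amine.

There is one saddle point here, but your question opens several others. How high does that saddle point stand? In which kind of energy? And counted from where? Each answer to the last two questions gives its own number for the same structure, so we begin by fixing a convention: energies are gas-phase electronic energy, counted from the isolated molecules, unless said otherwise. The origin of both geometries and energies is OrbMol v2, which is a neural network potential.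

Under that convention, this step has a barrier that comes to 28.5 kcal/mol in electronic energy above the separate molecules. The path was traced from one initial conformer.

Now take the next kind of energy on offer, which is free energy. Its low modes are treated after Grimme: each vibration's entropy lies between that of a harmonic oscillator and that of a free rotor, the softer the vibration the closer to the rotor, while zero-point energy and enthalpy stay harmonic. In this kind of energy this step has a barrier that comes to 43.8 kcal/mol in free energy (298 K and 1 atm, Grimme's treatment of low modes) above the separate molecules. Put as a shift, in free energy, the barrier counted from the separate molecules is 15.3 kcal/mol above its value in electronic energy.

So where does the count begin? Two partners offer two zeros, and the second one gives a new figure for the same saddle point. The calculation yields a barrier that comes to 37.0 kcal/mol in electronic energy above the partners' complex. From the complex of both partners the electronic barrier is 8.5 kcal/mol higher than from the separate molecules. The free-energy counterpart is a barrier that comes to 40.1 kcal/mol in free energy above the complex of both partners. The potential aims to copy ωB97M-V in def2-TZVPD.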